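`C[N+:8](C)([O-:4])[CH2:3]/[CH:1]=[CH:2]/c1cc(F)cc(F)c1>>C[N:8](C)[O:4][C@H:2](c1cc(F)cc(F)c1)[CH:1]=[CH2:3]`

`C[N+:8](C)([O-:4])[CH2:3]/[CH:1]=[CH:2]/c1ccc(C#N)cc1>>C[N:8](C)[O:4][C@@H:2](c1ccc(C#N)cc1)[CH:1]=[CH2:3]`

Each of the two reactions drawn here, read from left to right, is a [2,3]-Meisenheimer rearrangement of an allylic amine oxide.

The single change between the two structures is the aryl group on C2: a 3,5-difluorophenyl ring in the 3,5-difluorophenyl member, a 4-cyanophenyl ring in the 4-cyanophenyl member. This ring is bonded directly to C2, an atom that gains a bond in the reaction. Its fluorine atoms stand at the two meta positions and its cyano group at the para position, each counted from the ring carbon attached to C2; these substituents lie on the ring, away from the reacting atoms. Everything else in the two reactants is the same. Each reactant is a neutral molecule that carries two formal charges: the positive nitrogen N8 bears two methyl groups, the negative oxygen O4 and the methylene carbon C3; C3 is joined to C1, and C1 is joined to C2 by a trans double bond. In both reactions, C2-O4 forms and C3-N8 breaks. C1-C3 rises to a double bond, and C2-C1 drops to a single bond. In each product, O4 links N8, now a neutral nitrogen with its two methyl groups, to C2. C2 carries a hydrogen atom, the aryl ring and C1, and C1 and C3 make up a terminal vinyl group.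

The barriers are told in electronic energy, all of them at B3LYP-D3(BJ)/def2-SVP; no structure is optimised anew in the solvent model: the geometries are the gas-phase ones; for either member a barrier is the height above the reactant at its lowest located minimum; at 1.0 kcal/mol or less a gap counts as too close to call.

The 3,5-difluorophenyl member's barrier stands at 9.1 kcal/mol and the 4-cyanophenyl member's at 9.7 kcal/mol in the gas phase; the gap, 0.6 kcal/mol, is too close to call.

In a conductor-like polarizable continuum model of toluene one finds a barrier of 11.5 kcal/mol for the 3,5-difluorophenyl member and of 12.7 kcal/mol for the 4-cyanophenyl member: the 3,5-difluorophenyl member has the lower one, by 1.2 kcal/mol.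

From the gas phase to the conductor-like model of toluene the 3,5-difluorophenyl member's barrier moves by +2.4 kcal/mol and the 4-cyanophenyl member's by +3.0 kcal/mol; the gap, the 4-cyanophenyl member's barrier less the 3,5-difluorophenyl member's, goes from +0.6 kcal/mol to +1.2 kcal/mol: a move of 0.6 kcal/mol.

Taking the counted pairs of the class together, 40 pairs of 31 reactions, the same change of medium moves a barrier by 2.5 kcal/mol in the median and a pair's gap by 0.5 kcal/mol, sizes without sign; eight of ten gaps move by 0.7 kcal/mol or less; the order that is called in the gas phase, in 19 pairs, stands in the conductor-like model of toluene in 18, is turned round in none and is too close to call in 1; the count holds this pair too.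

When a further pair of the class is taken up, the estimate of the gap in the conductor-like model of toluene is the gap in the gas phase, to within 0.7 kcal/mol in eight cases of ten; against a gap's 0.5 kcal/mol, a barrier's own median move is 2.5 kcal/mol: twice as much or more; how true the continuum model is lies outside these numbers.

This pair's own move of the gap, 0.6 kcal/mol, lies within the 0.7 kcal/mol of eight in ten; and an order that cannot be called in the gas phase is called in the conductor-like model of toluene: the lower barrier is the 3,5-difluorophenyl member's.

How often such an estimate holds was counted on some computed cases of the class; for further cases it may hold less often.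

On the same geometries the more reliable ωB97M-V/def2-TZVP gives gas-phase barriers of 20.1 kcal/mol for the 3,5-difluorophenyl member and 21.9 kcal/mol for the 4-cyanophenyl member. By those values the 3,5-difluorophenyl member has the lower barrier.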